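What the forecaster could see was the structures, the bonds that change, the level and the medium; what it could not see was any number of the calculation.

The step as drawn is `CO[C:8](=[CH2:6])[O:9][CH2:3][C:1](c1ccc(Cl)cc1)=[CH2:7]>>CO[C:8]([CH2:6][CH2:7][C:1](c1ccc(Cl)cc1)=[CH2:3])=[O:9]`. On the left stands `[CH2:6]=[C:8](OC)[O:9][CH2:3][C:1](=[CH2:7])c1ccc(Cl)cc1`, in which C8 carries the methoxy group, a double bond to C6 and a single bond to O9. O9 is joined to C3, C3 is joined to C1, and C1 bears the chlorophenyl ring and a double bond to C7. On the right stands `[CH2:3]=[C:1]([CH2:7][CH2:6][C:8](=[O:9])OC)c1ccc(Cl)cc1`, with the ester group at C8, a new bond between C6 and C7, and a double bond between C1 and C3. C6-C7 forms and O9-C3 breaks in the same step. C8-O9 rises to a double bond and C3-C1 rises to a double bond, while C6-C8 drops to a single bond and C1-C7 drops to a single bond. The reacting atoms C6, C8, O9, C3, C1 and C7 form a ring of six atoms.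

As drawn, from left to right, this step is a Claisen-type [3,3]-sigmatropic rearrangement of an allyl vinyl or allyl aryl ether, sulfide or amine.

The forecaster reasoned that the methoxy group would stabilise positive character at C8 as O9-C3 loosened. It reasoned that the same group would push electron density toward C6 and make C6 nucleophilic toward C7. The forecaster concluded that the transition state would be looser and more dissociative than for the unsubstituted parent, and that the barrier would lie below the parent's. A further small acceleration was expected from the aryl group on C1, which should conjugate with the forming C1-C3 double bond. The chlorine on the ring was expected to have a small effect on the barrier. The forecaster guessed a figure for that barrier on these considerations. At the transition state O9-C3 was expected to be stretched from its equilibrium value and C6-C7 to be still forming, and the forecaster guessed a distance for each. The forecaster judged that the transition state would be central, neither clearly early nor late.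

In the calculation, the path has a single stage. The height of the step is the first matter to settle. For the energies, unless something else is named, barriers are counted from the reactant at its lowest located minimum and given in electronic energy, in the gas phase, at ωB97M-V/def2-TZVP//B3LYP-D3(BJ)/def2-SVP. Over this step the calculation arrives at a barrier of 22.9 kcal/mol at ωB97M-V/def2-TZVP//B3LYP-D3(BJ)/def2-SVP in the gas phase, in electronic energy, above the reactant at its lowest located minimum. The blind forecast of 24.0 kcal/mol for the barrier in electronic energy above the reactant at its lowest located minimum at ωB97M-V/def2-TZVP//B3LYP-D3(BJ)/def2-SVP in the gas phase turned out 1.1 kcal/mol too high, which counts as a hit. The same path ends at the product, with a reaction energy of -36.8 kcal/mol at ωB97M-V/def2-TZVP//B3LYP-D3(BJ)/def2-SVP in the gas phase, in electronic energy, between the reactant and the product, each at its lowest located minimum.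

The geometry of the saddle point is the next question. The ring of six reacting atoms is a chair at the transition state. For the carbon-oxygen bond that breaks, the optimised structures have O9-C3 at 1.44 Å at the reactant end of the path and O9-C3 at 1.82 Å at the transition state. The forecast of 1.95 Å for O9-C3 turned out 0.13 Å too long, which counts as a hit. The carbon-carbon bond that closes stands in those structures as C6-C7 at 1.54 Å at the product end of the path and C6-C7 at 2.40 Å at the transition state. The forecast of 2.30 Å for C6-C7 turned out 0.10 Å too short, which counts as a hit.

Distances alone leave open how the electrons are shared out at that point. The charges are IAO charges and the bond orders are of Wiberg's kind, in the IAO basis, at B3LYP-D3(BJ)/def2-SVP. The two bonds that form and break stand as C6-C7 with a bond order of 0.28 at the transition state and O9-C3 with a bond order of 0.51. Elsewhere in the ring the same structure has C8-O9 with a bond order of 1.29 and C3-C1 with a bond order of 1.28. The remaining two ring bonds are C6-C8 with a bond order of 1.49 and C1-C7 with a bond order of 1.54. C6-C7 has covered 29% of the way to its product bond order, and O9-C3 has covered 44% of the way to its product bond order. On average the two forming and breaking bonds stand at 36% of their change in bond order. The blind forecast that the transition state would be central does not hold: the saddle point is early.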